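Start at the reactant end of the path, where every bond is still as drawn on the left of this reaction: `O=[N+]([O-])[C:1]([CH2:5][CH2:4][CH:3]=[CH2:2])=[CH2:7]>>O=[N+]([O-])[C:1](=[CH2:5])[CH2:7][CH2:2][CH:3]=[CH2:4]`. The step drawn here, read from left to right, is a Cope rearrangement.

Walk along the left-hand structure. C7 is a methylene end, double-bonded to C1. C1 carries the nitro group and is joined to C5. C5 and C4 are two methylene carbons in a row, linked by the single bond C4-C5. C4 is joined to C3, which carries one hydrogen and is double-bonded to the second methylene end, C2. Read as a chain, that gives C7, C1, C5, C4, C3, C2: six carbons, a double bond at each end, and C4-C5 in the middle. The molecule as drawn has no ring.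

Now what sits on the reacting atoms. The nitro group, with a formal plus charge on its nitrogen and a formal minus charge on one oxygen, is the one substituent on the whole chain, and it stands directly on C1. C5 and C7 are the two carbon neighbours of C1, so both sit next to the carbon bearing the nitro group. C2, C3 and C4 carry hydrogens alone.

Next, the bonds. C2-C7 forms, joining the two methylene ends. C4-C5 breaks. C3-C4 rises to a double bond, and C5-C1 rises to a double bond. C2-C3 drops to a single bond, and C1-C7 drops to a single bond.

On the right, then, C5 is the methylene end on C1 and C4 is the methylene end on C3. C7 and C2 are now the two methylene carbons in a row, linked by the new bond C2-C7. The nitro group stays on C1, and C3 keeps its one hydrogen. With the labels taken away, the two sides are the same compound, `C=CCCC(=C)[N+](=O)[O-]`. The labels alone tell the ends of the path apart: C5 and C7 have swapped roles on C1, and C4 and C2 have swapped roles on C3.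

Between the two ends, at the saddle point, the reacting atoms C1, C2, C3, C4, C5 and C7 form a ring of six atoms, a boat. The nitro group is attached to that ring at C1.

Energies are electronic, at B3LYP-D3(BJ)/def2-SVP in the gas phase, counted from the minimum at the reactant end of the path; how far a bond has come means the share made of its change in Wiberg bond order between the path's two ends. 36.0 kcal/mol is the barrier, 0.0 kcal/mol the reaction energy. At the saddle point C2-C7 measures 2.12 Å (bond order 0.45) and C4-C5 measures 2.12 Å (bond order 0.46). There the two forming and breaking bonds have come 50% of their way on the mean; in its class, 509 steps computed alike, the median is 49% and eight of ten lie between 47% and 53%: this step lies inside that span. Of these steps the half with a reaction energy of -2.0 kcal/mol or under has its saddle points at a median of 48%, the other half at 50%: in this class the bonds have come less far at the saddle points of the steps with the lower reaction energies; this step is of the half with the higher reaction energies. Beside two other classes computed alike, from the most downhill on, each with its median reaction energy and the median of how far the bonds have come at its saddle points: a 1,3-dipolar cycloaddition of a nitrile ylide to an alkyne, 46 steps: -91.5 kcal/mol, 16%; a transfer of two hydrogens from formic acid to a carbonyl group, drawn as one step, 66 steps: -17.7 kcal/mol, 42%; this step's class, 509 steps: -2.0 kcal/mol, 49%. A next step of this step's class has 4 points to allow for around the class's median: eight of ten or more of its steps keep within that; less far the lower that next step's reaction energy.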